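`O=c1o[cH:4][c:3](C(F)(F)F)[cH:2][cH:6]1.[CH:9]#[CH:1]>>O=C1O[C@@H:4]2[C:3](C(F)(F)F)=[CH:2][C@H:6]1[CH:9]=[CH:1]2`

`O=c1o[cH:4][c:3](C(F)(F)F)[cH:2][cH:6]1.O=[N+]([O-])c1ccc([C:9]#[CH:1])cc1>>O=C1O[C@H:4]2[C:3](C(F)(F)F)=[CH:2][C@@H:6]1[C:9](c1ccc([N+](=O)[O-])cc1)=[CH:1]2`

The two reactions shown share their class: either one, taken from left to right as drawn, is a Diels-Alder reaction of a 2-pyrone with an alkyne.

The single change between the two structures lies on C9: the hydrogen member has a hydrogen atom there, the 4-nitrophenyl member a 4-nitrophenyl group. On the left-hand side of each reaction stand two molecules: an alkyne with the triple bond C9-C1, and a pyrone with a trifluoromethyl group on C3, whose ring carbons lie in the order C4, C3, C2, C6 between the ring oxygen and the carbonyl carbon. On the right-hand side stands one molecule, a bicyclic lactone: a six-membered carbon ring bridged by the ring oxygen and the carbonyl carbon. The changes of bonds are the same in both members. C6-C9 is a new bond, and C4-C1 is a new bond. C2-C3 rises to a double bond. C6-C2 drops to a single bond, and C3-C4 drops to a single bond. C9-C1 drops to a double bond. No link between two atoms is gone from the right-hand side. The changed group stands directly on an atom whose bonds change, on both sides of the reaction: on the left-hand side on C9 as an alkyne carbon, on the right-hand side on C9 as a ring carbon, joined to C6 by the new bond and to C1 by the double bond.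

The level B3LYP-D3(BJ)/def2-SVP and the gas phase are common to the four reaction energies; the same structures, optimised at B3LYP-D3(BJ)/def2-SVP, are used for both kinds of energy, and the harmonic frequencies come from that level; two reaction energies within 1.0 kcal/mol of each other are too close to call; otherwise the more negative one is named as the lower; one definition serves both members: right-hand side less left-hand side, taken between the separate, relaxed molecules of the two sides; zero-point correction means adding, for each molecule, the energy that its harmonic vibrations keep at absolute zero.

In electronic energy the reaction energy of the hydrogen member is -39.7 kcal/mol and that of the 4-nitrophenyl member -38.1 kcal/mol; the two differ by 1.6 kcal/mol, with the hydrogen member the lower.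

The hydrogen member has a reaction energy of -34.6 kcal/mol in the zero-point-corrected energy, the 4-nitrophenyl member one of -33.8 kcal/mol; neither is named as the lower, since 0.8 kcal/mol is too close to call.

On paper, the 4-nitrophenyl member's reaction forwards and the hydrogen member's backwards add up to an exchange, whose energy is the 4-nitrophenyl member's reaction energy less the hydrogen member's.

From electronic energy to the zero-point-corrected energy, +5.1 kcal/mol is the shift of the hydrogen member's reaction energy and +4.3 kcal/mol that of the 4-nitrophenyl member's; the difference was +1.6 kcal/mol and becomes +0.8 kcal/mol: a change of 0.8 kcal/mol.

For this class the count runs over 550 pairs, which draw on 320 reactions: this change of the kind of energy shifts a reaction energy by 4.2 kcal/mol and the difference within a pair by 0.2 kcal/mol, median sizes; in eight pairs out of ten the difference changes by at most 0.6 kcal/mol; ranking is possible in electronic energy for 430 pairs: in the zero-point-corrected energy the ranking comes out the same in 407, opposite in none, too close to call in 23; this pair was itself counted for the class.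

On a further pair from this class, the difference in electronic energy serves as the estimate in the zero-point-corrected energy, to within 0.6 kcal/mol eight times out of ten; the lower member stays the lower in 407 of 430 pairs that can be ranked; for a single reaction energy the median shift is 4.2 kcal/mol: at least twice a difference's 0.2 kcal/mol; the accuracy of the harmonic treatment is not what these counts test.

This pair's own difference changes by 0.8 kcal/mol between the two settings, outside the rule's 0.6 kcal/mol; the ranking that can be given in electronic energy, with the hydrogen member lower, is too close to call in the zero-point-corrected energy.

How often such an estimate holds was counted on some computed cases of the class; for further cases it may hold less often.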